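`CC(=O)c1ccc(-[c:1]2[n:9][s:6][c:7](=O)[o:4]2)s1`

Two bonds have to break, C1-O4 and S6-C7, in the reaction `CC(=O)c1ccc(-[c:1]2[n:9][s:6][c:7](=O)[o:4]2)s1>>CC(=O)c1ccc([C:1]#[N+:9][S-:6])s1.O=[C:7]=[O:4]`. As drawn, from left to right, this step is a loss of carbon dioxide from a 1,3,4-oxathiazol-2-one to a nitrile sulfide. The reactant is a neutral five-membered heterocycle with one oxygen, one sulfur, one nitrogen and two carbons as ring members. Within this ring, C1 is bonded to N9 and O4, while C7 is bonded to S6 and O4 and also bears an exocyclic carbonyl oxygen. The substituent on C1 is a thiophene ring, attached through a carbon next to the thiophene sulfur; the other carbon next to that sulfur carries an acetyl group. Two molecules stand on the product side. One is the nitrile sulfide, in which C1 carries the thiophene ring and is triply bonded to N9. N9 bears a formal positive charge, and S6, now terminal, bears a formal negative charge, with N9 as its only partner. The other is carbon dioxide, made up of C7, O4 and the former carbonyl oxygen, and C7-O4 rises to a double bond. No pair of atoms is newly bonded on the product side. Electronic energies in the gas phase are used throughout; reaction energies are differences between the separate, relaxed molecules of the two sides; the geometries come from B3LYP-D3(BJ)/def2-SVP and stay the same at both levels. At M06-2X/def2-TZVP this step's reaction energy is 17.2 kcal/mol; at ωB97M-V/def2-TZVP it is 22.3 kcal/mol; that is a shift of +5.1 kcal/mol. For this class (261 counted steps), the shift has a median of +4.7 kcal/mol, eight of ten from +4.4 kcal/mol to +5.0 kcal/mol; this step is among those counted and lies over that span. As to a further step of the class, add 4.7 kcal/mol to the value at M06-2X/def2-TZVP, and the result estimates that step's reaction energy at ωB97M-V/def2-TZVP, with a margin of 0.3 kcal/mol (how far that span reaches from its median); that margin is on the change of level alone. This step by the rule: 17.2 kcal/mol plus 4.7 kcal/mol comes to 21.9 kcal/mol, where ωB97M-V/def2-TZVP gives 22.3 kcal/mol, a gap of 0.4 kcal/mol, outside the margin.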